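Which bonds change in the step `COC(=O)c1ccc([N:3]2[CH2:6][CH2:9][C:5]2=O)cc1>>COC(=O)c1ccc([N:3]=[C:5]=O)cc1.[CH2:6]=[CH2:9]`, and between which labelled atoms? N3 bears an aryl group, a benzene ring with a methyl ester group para to the nitrogen. The ester group is joined to that ring through its carbonyl carbon and ends in a methoxy group. The other two partners of N3 are C5, a carbonyl carbon, and C6, a methylene carbon. C5 has C9 as its remaining partner, a second methylene carbon, and C9 is bonded to C6. As drawn, from left to right, this step is a [2+2] cycloreversion of a beta-lactam to an alkene and an isocyanate.

The ring of the beta-lactam `COC(=O)c1ccc([N:3]2[CH2:6][CH2:9][C:5]2=O)cc1` is four-membered, and its two methylene carbons carry hydrogen alone beyond their ring partners. All three molecules are drawn without formal charges. Two ring bonds are gone on the product side: C9-C5 breaks, and C6-N3 breaks. C6 and C9 make up the alkene `[CH2:6]=[CH2:9]`, which is ethylene, with two hydrogens on each carbon. C9-C6 rises to a double bond. The other product is the isocyanate `COC(=O)c1ccc([N:3]=[C:5]=O)cc1`, an open chain of nitrogen, carbon and oxygen on the aryl group, with a double bond at each link of that chain. N3-C5 rises to a double bond. In the isocyanate, N3 has C5 and the aryl carbon as its partners, and C5 has N3 and the oxygen. Neither new double bond joins a pair of atoms that stood apart in the reactant.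

Each reaction energy is taken between the separate, relaxed molecules of the two sides; both levels are run on one set of geometries, from B3LYP-D3(BJ)/def2-SVP; electronic energies in the gas phase are used throughout. From M06-2X/def2-TZVP to ωB97M-V/def2-TZVP this step's reaction energy goes from 19.6 kcal/mol to 21.2 kcal/mol: a shift of +1.6 kcal/mol. For this class (46 counted steps), shifts run from +1.6 kcal/mol to +3.2 kcal/mol in eight cases of ten, with a median of +2.5 kcal/mol; among those counted, this step lies at the lower end of that span. For a further step of this class, add 2.5 kcal/mol to the value at M06-2X/def2-TZVP, and the result estimates that step's reaction energy at ωB97M-V/def2-TZVP, give or take 0.9 kcal/mol, as far as that span reaches from the median; what the margin covers is the shift's spread among the counted steps, not the error of either level. Worked on this step, 19.6 kcal/mol plus 2.5 kcal/mol makes 22.1 kcal/mol; the calculation at ωB97M-V/def2-TZVP has 21.2 kcal/mol; the two values lie 0.9 kcal/mol apart, inside the margin.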